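Note to self, the groups at the reacting atoms in `C1CC([C:3](/[CH:7]=[CH:2]\[CH3:1])=[O:4])C1>>C1CC(/[C:3](=[CH:7]/[CH:2]=[CH2:1])[OH:4])C1`: H1 is one of the three hydrogens on the methyl carbon C1, and O4 is the carbonyl oxygen on C3, which also carries a cyclobutane ring. As drawn, from left to right, this step is a [1,5] sigmatropic shift of hydrogen from a methyl group, cis to the carbonyl group, to the oxygen of an enone or enal, giving a dienol. The reactant is a cyclobutyl enone: C3 is bonded to C7, C7 and C2 are the two alkene carbons with one hydrogen each, and C2 carries the methyl group. Bond changes: H1-C1 breaks and H1-O4 forms. Along the chain, C1-C2 rises to a double bond, C2-C7 drops to a single bond, C7-C3 rises to a double bond, and C3-O4 drops to a single bond. New in the product: O4 bears the former H1 as a hydroxyl group on C3, C1 is a methylene end with two hydrogens, and C1, C2, C7 and C3 make up a diene. One level throughout, B3LYP-D3(BJ)/def2-SVP, geometries and harmonic frequencies included; 298.15 K, an ideal gas at 1 atm; in this class one molecule passes through the saddle point; each barrier is taken from the reactant at its lowest located minimum. The Gibbs free energy of activation is the electronic barrier plus the changes in zero-point energy and thermal enthalpy, plus the entropy term, which is minus the temperature times the change in entropy. For this step the calculation gives 27.8 kcal/mol in electronic energy and 26.8 kcal/mol in free energy: its correction is -1.0 kcal/mol. The corrections of 225 counted steps of the class have a median of -1.6 kcal/mol; four fifths lie from -2.0 kcal/mol to -1.2 kcal/mol; the step told here lies over that range. On a further step of the class take 1.6 kcal/mol off the electronic barrier and keep a margin of 0.4 kcal/mol: that held in at least four of five counted steps. On this step the rule predicts 26.2 kcal/mol, the calculation finds 26.8 kcal/mol, 0.6 kcal/mol away, outside the margin.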